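`CS[C:6]1=[CH:9][C@@H:7]2[O:10][C:1](=O)[C@@:5]1(Cl)[CH:11]=[CH:8]2>>O=[C:1]=[O:10].CS[c:6]1[c:5](Cl)[cH:11][cH:8][cH:7][cH:9]1`

`CS[C:6]1=[CH:9][C@@H:7]2[O:10][C:1](=O)[C@@:5]1(C(F)(F)F)[CH:11]=[CH:8]2>>O=[C:1]=[O:10].CS[c:6]1[c:5](C(F)(F)F)[cH:11][cH:8][cH:7][cH:9]1`

Taken from left to right as drawn, the one reaction is a retro-Diels-Alder loss of carbon dioxide from the bicyclic adduct of a 2-pyrone and an alkyne and so is the other.

Both the chloro member and the trifluoromethyl member start from one bicyclic adduct and end in two molecules, carbon dioxide and a disubstituted benzene. In each adduct the bridgehead atoms C5 and C7 are linked by three bridges: C6 and C9 with a double bond between them, C11 and C8 with a double bond between them, and C1 and O10, where C1 also carries a carbonyl oxygen. C6 bears a methylthio group. On the right-hand side C1 and O10 belong to carbon dioxide, and the carbons C5, C6, C9, C7, C8 and C11 form the benzene ring. Both members change in one way. C5-C1 breaks and C7-O10 breaks. O10-C1 rises to a double bond. C5-C11, C5-C6, C8-C7 and C7-C9, each single on the left-hand side, gain double-bond character as bonds of the benzene ring; C11-C8 and C6-C9, each double on the left-hand side, are bonds of that ring on the right-hand side. No pair of atoms without a bond on the left-hand side is bonded on the right-hand side. The one change between the members is the group on C5: a chlorine atom in the chloro member, a trifluoromethyl group in the trifluoromethyl member. On the left-hand side this group stands on C5, an atom whose bond to C1 breaks, and C7, the atom of the other breaking bond, stands three bonds from C5. On the right-hand side the group stands on the benzene ring at C5, next to C6 and its methylthio group.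

For both members the reaction energy is taken between the separate, relaxed molecules of the two sides, right-hand side less left-hand side; neither the kind of energy nor the level changes: each number is an electronic reaction energy at B3LYP-D3(BJ)/def2-SVP; lower means more negative or less positive, and a lower member is named only where the two differ by more than 1.0 kcal/mol; the structures of reactants and products were optimised once, in the gas phase, and both media use them. In the gas phase the chloro member shows a reaction energy of -49.8 kcal/mol, the trifluoromethyl member one of -47.6 kcal/mol, so that the chloro member lies 2.2 kcal/mol lower. The chloro member's reaction energy in a conductor-like polarizable continuum model of toluene amounts to -48.2 kcal/mol, the trifluoromethyl member's to -46.3 kcal/mol, so that the chloro member lies 1.9 kcal/mol lower. Run the trifluoromethyl member's reaction forwards and the chloro member's backwards, on paper: the energy of that exchange is the trifluoromethyl member's reaction energy less the chloro member's. On going from the gas phase to the conductor-like model of toluene the reaction energy of the chloro member shifts by +1.6 kcal/mol, the one of the trifluoromethyl member by +1.3 kcal/mol; with its sign, the difference is +2.2 kcal/mol before and +1.9 kcal/mol after the change, 0.3 kcal/mol apart. From 245 reactions of this class 326 pairs were formed and counted: a reaction energy shifts by 1.6 kcal/mol in the median, a difference by 0.1 kcal/mol (sizes only); eight in ten differences change by 0.3 kcal/mol at most; 247 pairs can be ranked in the gas phase, and in the conductor-like model of toluene the ranking is unchanged in 239, reversed in none and lost, as too close, in 8; that count includes this pair. On a further pair from this class, take the difference as it stands in the gas phase and use that value in the conductor-like model of toluene: eight pairs out of ten stay within 0.3 kcal/mol; of the 247 ranked pairs the ranking survives in 239; the 0.1 kcal/mol of a difference compares with 1.6 kcal/mol for a reaction energy on its own: at least double; agreement between the two settings is counted; the accuracy of the continuum model is a separate matter. The rule, applied to this pair, misses by 0.3 kcal/mol, within the 0.3 kcal/mol allowed; the ranking is the same both times: the chloro member lies lower in the gas phase and in the conductor-like model of toluene.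

How often such an estimate holds was counted on some computed cases of the class; for further cases it may hold less often.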